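`C[C@@H:4]([OH:6])[C@H:7](O)[O:2]O`

Which bonds at C4, C7, O2 and O6 have to be made and broken in `C[C@@H:4]([OH:6])[C@H:7](O)[O:2]O>>C[C@H:4]([O:2]O)[CH:7](O)[OH:6]`? The steps classed with this one are steps that start from one molecule, taken from two public data sets and computed anew; they share one pattern of bonds with it: two carbon-oxygen bonds form and two carbon-oxygen bonds break. The class takes in which changing bonds share an atom and leaves out all else in a structure; in size the members go up to 9 non-hydrogen atoms.

By label, C7-O6 forms and C4-O2 forms; C7-O2 breaks and C4-O6 breaks. Each of these four bonds joins one of the neighbouring carbons, C4 or C7, to one of the two oxygens, O2 or O6.

What is the reactant? It is a chain of three carbon atoms bearing four oxygen atoms, with no ring and no formal charge. Its two stereocentres as drawn are C4 and C7, which are bonded to each other.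

What sits at the two carbons? C4 bears one hydrogen, a methyl group and a hydroxyl group whose oxygen is O6. C7 bears one hydrogen, a hydroxyl group with no label and a hydroperoxy group attached through O2, and O2 is bonded to a further oxygen that carries a hydrogen.

What is new in the product? The new bond C4-O2 gives C4 the hydroperoxy group, and the new bond C7-O6 gives C7 the hydroxyl group of O6. C7 now bears two hydroxyl groups and one hydrogen, and it is no stereocentre as drawn.

Where do the four bonds meet? At the saddle point C4, O6, C7 and O2 form a ring of four atoms.

The two barriers are taken from the minimum at the reactant end of the path; one level serves throughout, B3LYP-D3(BJ)/def2-SVP, for geometries and harmonic frequencies too; free energies are for an ideal gas at 1 atm, 298.15 K; in this class one molecule passes through the saddle point. To the electronic barrier are added the changes in zero-point energy and thermal enthalpy and the entropy term, which is minus the temperature times the change in entropy. The electronic barrier of this step, 79.3 kcal/mol, becomes 76.1 kcal/mol in free energy: the correction amounts to -3.2 kcal/mol. The entropy term alone comes to -0.3 kcal/mol: a single molecule keeps its translation and nearly all its rotation on the way to the saddle point. 127 steps of the class are counted: their median correction is -3.5 kcal/mol, and four of five run from -4.9 kcal/mol to -2.6 kcal/mol; this step's correction lies inside that range. To estimate a further step of this class, take 3.5 kcal/mol off its electronic barrier and expect to be within 1.4 kcal/mol, as for at least four in five counted steps. On this step the rule predicts 75.8 kcal/mol, the calculation finds 76.1 kcal/mol, 0.3 kcal/mol away, inside the margin.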